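Start at the reactant end of the path, with every bond as drawn, and trust the drawing alone: `COC(OC)/[C:9]([CH:3]=[CH2:5])=[CH:1]/[C:8](C)=[C:7]=O>>COC(OC)[C:9]1=[CH:3][CH2:5][C:7](=O)[C:8](C)=[CH:1]1`. Read the left side atom by atom. C7 is the ketene carbon, doubly bonded to oxygen and to C8. C8 bears a methyl group and is singly bonded to C1. C1 is doubly bonded to C9. C9 bears the dimethoxymethyl group and is singly bonded to C3, and C3 is doubly bonded to C5, a methylene end. That makes an open chain of six carbons: C7, C8, C1, C9, C3 and C5.

Now the right side, checked the same way. The product holds a six-membered ring with a ketone. C7-C5 is the new bond, and it is the one bond that the drawing has forming. C7-C8 drops to a single bond, C8-C1 rises to a double bond, C1-C9 drops to a single bond, C9-C3 rises to a double bond, and C3-C5 drops to a single bond. No hydrogen moves: C5 is a methylene carbon on both sides, and C1 and C3 each carry one hydrogen on both sides. The methyl group stays on C8 and the dimethoxymethyl group on C9. The step drawn here, read from left to right, is a six-electron ring closure of a dienylketene to a cyclohexa-2,4-dienone.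

A drawing gives neither distances nor energies. For what comes, energies are given in electronic energy at B3LYP-D3(BJ)/def2-SVP in the gas phase, unless something else is named, and a barrier is counted from the minimum at the reactant end of the path. Further, by bond order is meant the Wiberg bond order in the IAO basis.

The atoms to watch are C5 and C7. How far apart do they stand, and what bond order joins them? 24% into the stretch of the path in which the bonds change, the electronic energy at B3LYP-D3(BJ)/def2-SVP in the gas phase stands at 5.3 kcal/mol above the minimum at the reactant end of the path; C7-C5 is 2.39 Å long (bond order 0.15).

Where does the transition state lie? The transition state comes at 38% of the stretch of the path in which the bonds change. How far has the bond change come there? Judged by how far the bond change has come at the transition state, 25% (under 40% early, over 60% late), the transition state is early; the per cent of the stretch says where it lies on the way, which is another measure. And how high is the barrier to closing C7-C5? The calculation finds a 6.2 kcal/mol barrier in electronic energy above the minimum at the reactant end of the path at B3LYP-D3(BJ)/def2-SVP in the gas phase. Beside it stands a 9.6 kcal/mol barrier in electronic energy above the minimum at the reactant end of the path at ωB97M-V/def2-TZVP//B3LYP-D3(BJ)/def2-SVP in the gas phase. The path has a single stage.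

Back to C5 and C7. What are the length and bond order of C7-C5 at the next point? 51% into the stretch of the path in which the bonds change, the electronic energy at B3LYP-D3(BJ)/def2-SVP in the gas phase stands at 4.6 kcal/mol above the minimum at the reactant end of the path; C7-C5 is 2.11 Å long (bond order 0.43). At 51% of that stretch the path is not yet at its end: the energy there lies 37.8 kcal/mol above the minimum at the product end of the path. The calculation gives a -33.2 kcal/mol reaction energy in electronic energy between the minima at the two ends of the path at B3LYP-D3(BJ)/def2-SVP in the gas phase.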